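A: On seeing `O=[S@:6]1[CH2:4][C:9](c2ccc(F)cc2)=[CH:7][CH2:3][O:1]1>>O=[S:6]=[O:1].Fc1ccc([C:9](=[CH2:4])[CH:7]=[CH2:3])cc1` the eye goes to the ring of six atoms, with S6, O1, C3, C7, C9 and C4 in turn. The forecaster reasoned that the ring would open at C3-O1 and C4-S6 in a single pass.

B: What can be read off the drawing alone?

A: C4-S6 and C3-O1 break. C4-C9 rises to a double bond and C7-C3 rises to a double bond. C9-C7 drops to a single bond, and O1-S6 rises to a double bond. S6 also bears a second oxygen outside the ring, and the fluorophenyl group stands on C9.

A: The step drawn here, read from left to right, is a retro-hetero-Diels-Alder loss of sulfur dioxide from a sultine to a diene.

B: Which of the two breaking bonds did the forecaster single out?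

A: The forecaster judged C4-S6 to be long and soft from the outset, and it expected that bond to stretch the most at the transition state. It expected the shorter, stronger C3-O1 to trail.

B: And the look of the transition state?

A: The forecaster reasoned that the release of a gas would drive the loss, so the transition state should lie near the middle of the path. It pictured both bonds clearly lengthened, with neither one broken through.

B: And the barrier?

A: The forecaster expected the fluorophenyl group on C9 to conjugate with the forming diene and to ease the barrier somewhat. The forecaster guessed a figure for the barrier and one for each of the two lengths.

B: Now the calculation. Begin with the carbon-sulfur bond.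

A: The optimised structures have a C4-S6 distance of 1.89 Å at the reactant end of the path and then a C4-S6 distance of 2.25 Å at the transition state. The forecast of 2.45 Å for C4-S6 came out 0.20 Å too long.

B: And the carbon-oxygen bond?

A: Along the same path come a C3-O1 distance of 1.45 Å at the reactant end of the path and then a C3-O1 distance of 2.01 Å at the transition state. The forecast of 2.05 Å for C3-O1 came out 0.04 Å too long, which counts as a hit.

B: How high is the climb?

A: The level is M06-2X/def2-TZVP//B3LYP-D3(BJ)/def2-SVP in the gas phase and the energies are given in electronic energy, unless something else is named; a barrier is counted from the reactant at its lowest located minimum. The path computed for this step runs through the exo saddle point, though the endo one is lower in energy. In the calculation, the barrier in electronic energy above the reactant at its lowest located minimum in the gas phase, always with the saddle point and the minima on both sides as optimised at B3LYP-D3(BJ)/def2-SVP, comes to 20.8 kcal/mol at B3LYP-D3(BJ)/def2-SVP, 19.6 kcal/mol at B3LYP-D3(BJ)/6-31G(d), 21.7 kcal/mol at PBE0-D3(BJ)/def2-TZVP, 26.0 kcal/mol at ωB97X-D/6-311+G(d,p) and 26.0 kcal/mol at M06-2X/def2-TZVP. The blind forecast of 28.0 kcal/mol for the barrier in electronic energy above the reactant at its lowest located minimum at M06-2X/def2-TZVP//B3LYP-D3(BJ)/def2-SVP in the gas phase came out 2.0 kcal/mol too high, which counts as a hit.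

B: Does a surrounding medium move that?

A: Going from the gas phase to the SMD (solvation model based on density) continuum model of acetonitrile at B3LYP-D3(BJ)/def2-SVP, in electronic energy, moves the barrier, counted from the reactant at its lowest located minimum, by 0.2 kcal/mol, which counts as about the same. Going from the gas phase to the SMD (solvation model based on density) continuum model of toluene at B3LYP-D3(BJ)/def2-SVP, in electronic energy, moves the barrier, counted from the reactant at its lowest located minimum, by 0.2 kcal/mol, which counts as about the same.

B: Where does the step end up?

A: Across the arrow stands a reaction energy in electronic energy between the separate, relaxed molecules of the two sides at M06-2X/def2-TZVP//B3LYP-D3(BJ)/def2-SVP in the gas phase that comes to 12.4 kcal/mol.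

B: Now the bonds themselves.

A: The bond orders are of Wiberg's kind, in the IAO basis and the charges are IAO charges, at B3LYP-D3(BJ)/def2-SVP. The transition state shows C4-S6 with a bond order of 0.44 at the transition state and C3-O1 with a bond order of 0.37. Around the ring stand C4-C9 with a bond order of 1.34 and C7-C3 with a bond order of 1.45. Beside them come O1-S6 with a bond order of 1.12 and C9-C7 with a bond order of 1.38.

B: What do the atoms of the two breaking bonds carry?

A: At the oxygen end of one bond the calculation has a charge of -0.56 e on O1 at the reactant end of the path and then a charge of -0.68 e on O1 at the transition state. Its carbon end has a charge of -0.06 e on C3 at the reactant end of the path and then a charge of -0.13 e on C3 at the transition state. The sulfur end of the other bond has a charge of 1.24 e on S6 at the reactant end of the path and then a charge of 1.27 e on S6 at the transition state. Its carbon end has a charge of -0.41 e on C4 at the reactant end of the path and then a charge of -0.36 e on C4 at the transition state.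

B: Does the change come in separate parts?

A: Along the path the bonds change in one stage.

B: Then how far have the bonds come at the transition state?

A: C4-S6 has made 49% of its change in bond order at the transition state, and C3-O1 has made 60% of its change in bond order. The forecast that C4-S6 would stretch the most and C3-O1 would trail does not hold. The two breaking bonds have made 54% of their change in bond order on average. The blind forecast that the transition state would be central holds: the saddle point is central.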